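In `N#Cc1cccc(/[C:9]([CH:5]=[CH2:11])=[CH:10]/[CH:4]=[CH:2]\[CH3:3])c1>>N#Cc1cccc([C:9](=[CH:5]/[CH3:11])/[CH:10]=[CH:4]\[CH:2]=[CH2:3])c1`, H3-C11 forms. H3-C3 breaks. The step drawn here, read from left to right, is a [1,7]-sigmatropic hydrogen shift. The reactant is an open-chain conjugated triene, and the seven carbon atoms of its reacting chain run C3, C2, C4, C10, C9, C5, C11. C3 is a methyl carbon on C2 and carries H3 with two further hydrogens. The three double bonds of the chain are C2-C4, C10-C9 and C5-C11. C11 is a terminal methylene carbon on C5, while C2, C4, C10 and C5 each carry one hydrogen. C9 carries no hydrogen: its third substituent is a six-membered benzene ring with a cyano group meta to C9. As drawn, C3 and C10 are cis on the C2-C4 double bond, and C4 and C5 are cis on the C10-C9 double bond. Every carbon-carbon bond of the chain changes in the same step. C3-C2 rises to a double bond. C4-C10 rises to a double bond. C9-C5 rises to a double bond. C2-C4 drops to a single bond. C10-C9 drops to a single bond. C5-C11 drops to a single bond. The product has a new vinyl end, in which C3 is a methylene carbon, and a new methyl group, in which C11 bears the former H3 on C5. C9 keeps its benzene ring; C2 and C9 are cis on the new C4-C10 double bond, and C10 and C11 are cis on the new C9-C5 double bond. On geometries from B3LYP-D3(BJ)/def2-SVP throughout: electronic energies in the gas phase, with barriers from the reactant at its lowest located minimum. The barrier of this step: 26.1 kcal/mol at M06-2X/def2-TZVP; 27.7 kcal/mol at ωB97M-V/def2-TZVP; the move, +1.6 kcal/mol. The class's own record, 151 steps computed alike: a median move of +1.4 kcal/mol, eight of ten from +1.0 kcal/mol to +1.9 kcal/mol: this step lies inside that span. In eight of ten or more of these steps the class's median, added to the barrier at M06-2X/def2-TZVP, gave the barrier at ωB97M-V/def2-TZVP to within 0.5 kcal/mol: on a next step of the class computed alike allow for that much. For this step too the sum came within the allowance: 27.5 kcal/mol, 0.2 kcal/mol from its barrier at ωB97M-V/def2-TZVP.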